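`Fc1ccc([N:9]=[N+:7]=[N-:2])cc1.CO[C:1]#[C:5]C`

Two bonds have to be made: N9-C5 forms and N2-C1 forms. No bond of the drawn structures is broken outright. The partners are the azide `Fc1ccc([N:9]=[N+:7]=[N-:2])cc1` and the alkyne `CO[C:1]#[C:5]C`.

Where do the reacting atoms sit? N9 carries the fluorophenyl ring, N7 is the middle nitrogen with the formal positive charge, and N2 is the terminal nitrogen with the formal negative charge. On the alkyne, C1 bears the methoxy group and C5 bears the methyl group. The aryl-bearing nitrogen thus meets the methyl-bearing carbon, and the terminal nitrogen meets the methoxy-bearing carbon.

What comes of it? The atoms C1, N2, N7, N9 and C5 close a five-membered ring in `CO[c:1]1[n:2][n:7][n:9](-c2ccc(F)cc2)[c:5]1C`, with the formal charges of the azide gone.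

Where were the structures found? The saddle point and the minima on both sides of it were optimised at B3LYP-D3(BJ)/def2-SVP in the gas phase. The other levels are single points on those structures. A convention is needed ahead of any energy: unless something else is named, an energy here is an electronic energy at B3LYP-D3(BJ)/def2-SVP in the gas phase, and a barrier is counted from the complex of the two partners.

Three things are open. What does the dispersion term do to the barrier of this step? What does the change to PBE0-D3(BJ)/def2-TZVP do to it? And how high is the barrier at each of the levels?

The dispersion term is taken up at the start. According to the calculation, at B3LYP-D3(BJ)/def2-SVP, in electronic energy, the D3(BJ) dispersion term moves the barrier, counted from the complex of the two partners, by 0.0 kcal/mol, which counts as about the same.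

Next stands the change of both functional and basis set. Here set against B3LYP-D3(BJ)/def2-SVP, PBE0-D3(BJ)/def2-TZVP//B3LYP-D3(BJ)/def2-SVP raises the barrier, counted from the complex of the two partners, by 1.4 kcal/mol, both in electronic energy in the gas phase.

Now the barriers themselves, beginning with the geometry's own level. For this step the calculation finds a 23.6 kcal/mol barrier in electronic energy above the complex of the two partners at B3LYP-D3(BJ)/def2-SVP in the gas phase.

With the dispersion term left out, the single points yield a 23.5 kcal/mol barrier in electronic energy above the complex of the two partners at B3LYP/def2-SVP//B3LYP-D3(BJ)/def2-SVP in the gas phase.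

The remaining level has a 25.0 kcal/mol barrier in electronic energy above the complex of the two partners at PBE0-D3(BJ)/def2-TZVP//B3LYP-D3(BJ)/def2-SVP in the gas phase.

What of the energy between the two ends of the path? At the geometry's own level the ring closure comes with a -71.1 kcal/mol reaction energy in electronic energy between the minima at the two ends of the path at B3LYP-D3(BJ)/def2-SVP in the gas phase.

The single points with the dispersion term left out show a -70.9 kcal/mol reaction energy in electronic energy between the minima at the two ends of the path at B3LYP/def2-SVP//B3LYP-D3(BJ)/def2-SVP in the gas phase.

For the remaining level the computed value is a -76.3 kcal/mol reaction energy in electronic energy between the minima at the two ends of the path at PBE0-D3(BJ)/def2-TZVP//B3LYP-D3(BJ)/def2-SVP in the gas phase.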